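Start with what hangs on the reacting carbons in `O=[C:1]=[CH:2]Br.C1C[CH:3]=[CH:4]1>>O=[C:1]1[C@H:2](Br)[C@@H:3]2CC[C@H:4]12`. C1 carries the oxygen through a carbon-oxygen double bond and holds no hydrogen at all; its other double bond goes to C2. C2 carries one bromine and one hydrogen. On the other partner, C3 and C4 are joined by a double bond, each holds one hydrogen, and each has a methylene group next to it. Neither molecule bears a formal charge. The two methylene groups are bonded to each other, and with C3 and C4 they make a four-membered ring of carbon atoms. The step drawn here, read from left to right, is a [2+2] cycloaddition of a ketene with an alkene to a cyclobutanone.

Now the bookkeeping, atom by atom. Two bonds form: C2-C3 and C1-C4. C2-C1 drops to a single bond, and C4-C3 drops to a single bond. The carbon-oxygen double bond of the ketene stays in place and becomes the carbonyl group of the cyclobutanone. Nothing leaves: six carbons, seven hydrogens, one oxygen and one bromine go in, and the same atoms come out in a single molecule.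

Next, the product as drawn. C1, C2, C3 and C4 now make a new four-membered ring, and the old ring is still there, so the product has two four-membered rings sharing the C4-C3 bond. C1 is the carbonyl carbon, bonded to C2 and C4. C2 keeps its bromine and its hydrogen, so the carbon bearing the bromine stands right beside the carbonyl group. C3 and C4 each keep their hydrogen and their methylene group.

In the alkene, C3 and C4 carry the same groups, so the two labels differ only by what each carbon gets bonded to: C3 takes the bromine-bearing C2, and C4 takes the carbonyl carbon C1. The drawing of the product also marks a definite arrangement at three carbons, C2, C3 and C4, each of which now has four different neighbours.

Energies are electronic, at B3LYP-D3(BJ)/def2-SVP in the gas phase, counted from the complex of the two partners; how far a bond has come means the share made of its change in Wiberg bond order between the path's two ends. The barrier comes to 26.0 kcal/mol, the reaction energy to -34.3 kcal/mol. At the saddle point C2-C3 measures 2.86 Å (bond order 0.20) and C1-C4 measures 1.74 Å (bond order 0.61). The 53 steps of its class, computed alike, have a median of 41% for how far the two forming bonds have come at the saddle point, and eight of ten lie between 26% and 49%; here it is 42% on the mean: this step lies inside that span. Cut in two at their median reaction energy, -28.4 kcal/mol, these steps part so: the more downhill half has its saddle points at a median of 30%, the other half at 47%: in this class the bonds have come less far at the saddle points of the more downhill steps; this step is of the more downhill half. Three classes, computed alike and ordered by their median reaction energies, each with that median and, behind it, the median of how far the bonds have come at its saddle points: a 1,3-dipolar cycloaddition of a nitrile imine to an alkyne, 149 steps: -107.9 kcal/mol, 15%; this step's class, 53 steps: -28.4 kcal/mol, 41%; an electrocyclic ring opening of a cyclobutene, 210 steps: -9.5 kcal/mol, 45%. Of every 100 steps of this step's class 0 have the bond in C2-C3's place further along at the saddle point, 100 the one in C1-C4's place, and in 0 the two are level or no call can be made; in this step C1-C4 is the further along.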